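`COC(=O)C[N-:9]/[N+:3](C)=[N:4]/C.C[C:1]#[CH:7]`

I start with what sits on the reacting atoms. N9 carries a methylene group, and that methylene bears the methyl ester. N3 and N4 each carry a methyl group. On the alkyne, C1 carries a methyl group and C7 a hydrogen. The reaction as drawn is `COC(=O)C[N-:9]/[N+:3](C)=[N:4]/C.C[C:1]#[CH:7]>>COC(=O)C[N:9]1[N:3](C)[N:4](C)[C:1](C)=[CH:7]1`. As drawn, from left to right, this step is a 1,3-dipolar cycloaddition of an azimine to an alkyne. Two bonds form: N4-C1 and N9-C7. The product ring has five atoms.

What would one expect from these structures? The forecaster reasoned that a weakly stabilised dipole with a small frontier-orbital gap should react readily with an ordinary alkyne. The forecaster expected the methyl groups on N3 and N4 to help. The ester should temper N9 only mildly. The methyl group on C1 was thought to cost something. The forecaster judged that the step should go readily. For the overall energy, the forecaster reasoned that two new sigma bonds should release a great deal. The forecaster thought the two weak nitrogen-nitrogen single bonds would give some of that back.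

Now I need an energy. Unless something else is named, barriers are counted from the separated molecules and given in electronic energy, in the gas phase, at ωB97M-V/def2-TZVP//B3LYP-D3(BJ)/def2-SVP. The calculation arrives at a barrier that comes to 20.6 kcal/mol above the separated molecules, in electronic energy at ωB97M-V/def2-TZVP//B3LYP-D3(BJ)/def2-SVP in the gas phase. The blind forecast of 13.0 kcal/mol for the barrier in electronic energy above the separated molecules at ωB97M-V/def2-TZVP//B3LYP-D3(BJ)/def2-SVP in the gas phase was 7.6 kcal/mol too low.

I keep that zero and change the kind of energy. Zero-point energy gives a barrier that comes to 21.7 kcal/mol above the separated molecules, in electronic energy with zero-point energy at ωB97M-V/def2-TZVP//B3LYP-D3(BJ)/def2-SVP in the gas phase. Enthalpy brings a barrier that comes to 21.1 kcal/mol above the separated molecules, in enthalpy at ωB97M-V/def2-TZVP//B3LYP-D3(BJ)/def2-SVP in the gas phase. Free energy, treated as harmonic, brings a barrier that comes to 33.1 kcal/mol above the separated molecules, in free energy (harmonic, 1 atm) at ωB97M-V/def2-TZVP//B3LYP-D3(BJ)/def2-SVP in the gas phase. With the low modes after Grimme, I have a barrier that comes to 33.6 kcal/mol above the separated molecules, in free energy (low modes after Grimme, 1 atm) at ωB97M-V/def2-TZVP//B3LYP-D3(BJ)/def2-SVP in the gas phase.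

The standard state of a free energy for dissolved molecules is the fixed concentration at which each species is counted. With that choice, the harmonic treatment gives a barrier that comes to 31.2 kcal/mol above the separated molecules, in free energy (harmonic, 1 M) at ωB97M-V/def2-TZVP//B3LYP-D3(BJ)/def2-SVP in the gas phase. The low modes after Grimme give a barrier that comes to 31.7 kcal/mol above the separated molecules, in free energy (low modes after Grimme, 1 M) at ωB97M-V/def2-TZVP//B3LYP-D3(BJ)/def2-SVP in the gas phase.

Next I move the zero. The saddle point has a barrier that comes to 25.3 kcal/mol above the complex of the two partners, in electronic energy at ωB97M-V/def2-TZVP//B3LYP-D3(BJ)/def2-SVP in the gas phase. In free energy I find a barrier that comes to 28.2 kcal/mol above the complex of the two partners, in free energy (harmonic, 1 atm) at ωB97M-V/def2-TZVP//B3LYP-D3(BJ)/def2-SVP in the gas phase. Counted from the complex of the two partners the barrier in electronic energy at B3LYP-D3(BJ)/def2-SVP in the gas phase is 6.2 kcal/mol higher than counted from the separated molecules. The depth of the complex is no sharp number here: in a double-zeta basis close partners borrow each other's basis functions, and that lowers both the complex and the transition state by a few kcal/mol against the separated molecules.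

That leaves where the step leads. I get a -51.1 kcal/mol reaction energy between the separate, relaxed molecules of the two sides, in electronic energy at ωB97M-V/def2-TZVP//B3LYP-D3(BJ)/def2-SVP in the gas phase. The blind forecast of -48.0 kcal/mol for the reaction energy in electronic energy between the separate, relaxed molecules of the two sides at ωB97M-V/def2-TZVP//B3LYP-D3(BJ)/def2-SVP in the gas phase was 3.1 kcal/mol too high. The path has a -41.4 kcal/mol reaction energy between the minima at the two ends of the path, in electronic energy at ωB97M-V/def2-TZVP//B3LYP-D3(BJ)/def2-SVP in the gas phase. My last figure is a -40.6 kcal/mol reaction energy between the minima at the two ends of the path, in electronic energy at B3LYP-D3(BJ)/def2-SVP in the gas phase.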